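I start with what is drawn: `Fc1ccccc1[C:8]#[N+:6][S-:7].C[C:2]#[C:4]C=O>>C[c:2]1[s:7][n:6][c:8](-c2ccccc2F)[c:4]1C=O`. On the left stands a chain of three atoms, C8, N6 and S7. C8 carries a fluorophenyl ring, with the fluorine on the ring carbon next to the point of attachment. N6 bears a formal positive charge and S7 a formal negative charge. The other molecule is a short alkyne. C2 carries a methyl group. C4 carries an aldehyde group. Partner A is `Fc1ccccc1[C:8]#[N+:6][S-:7]`, which bears N6, S7 and C8, and partner B is `C[C:2]#[C:4]C=O`, which bears C2 and C4. As drawn, from left to right, this step is a 1,3-dipolar cycloaddition of a nitrile sulfide to an alkyne.

What has to happen? I read the product. C8 is now bonded to C4, and S7 is now bonded to C2. So two bonds form, C8-C4 and S7-C2, and nothing is drawn as breaking. The product is drawn with a five-membered ring. The aldehyde group stays on C4, the methyl group stays on C2, and the fluorophenyl ring stays on C8.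

What would one expect from these structures? The forecaster reasoned that the aldehyde group would make the alkyne poor in electrons and would place the largest empty-orbital coefficient on C2. It expected the filled frontier orbital of partner A to sit mainly on S7. The forecaster concluded that S7 should donate into C2, and that S7-C2 should be further along than C8-C4 at the transition state. It expected S7-C2 to stand at the greater distance of the two, since sulfur bonds should be intrinsically longer. It thought partner A should react readily with an activated alkyne like partner B. It argued that organizing the two partners should add an entropic cost to the free-energy barrier.

Now the saddle point. The optimised structure has 2.44 Å for C8-C4 and 2.48 Å for S7-C2 at the transition state. The forecast of 2.30 Å for C8-C4 is 0.14 Å shorter than the calculated value and counts as a hit. The forecast of 2.45 Å for S7-C2 is 0.03 Å shorter than the calculated value and counts as a hit. For scale I look at the finished ring, which has C8-C4 at 1.45 Å at the product end of the path and S7-C2 at 1.72 Å.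

How far has each bond come? I need a measure for that. The bond orders are of Wiberg's kind, in the IAO basis and the charges are IAO charges, at B3LYP-D3(BJ)/def2-SVP. The bond order of C8-C4 at the transition state, 0.18, is smaller than that of S7-C2, 0.33. Of the bonds drawn as triple, I note C8-N6 with a bond order of 2.20 at the transition state and C4-C2 with a bond order of 2.41. In terms of progress, C8-C4 has made 16% of its change in bond order, and S7-C2 has made 26% of its change in bond order. On average the two forming bonds stand at 21% of their change in bond order. The saddle point is early, and the path has a single stage. The blind forecast that S7-C2 would be further along than C8-C4 at the transition state has the numbers leaning in its favour: they put S7-C2 ahead, though not by enough on every measure for a firm call.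

Which partner gives electrons? Partner A has given up 0.16 e of charge at the transition state, and partner B has taken up 0.16 e of charge at the transition state. The frontier orbitals speak to the same question: the gap from the HOMO of partner A to the LUMO of partner B at B3LYP-D3(BJ)/def2-SVP, 4.0 eV, is smaller than the gap from the HOMO of partner B to the LUMO of partner A at B3LYP-D3(BJ)/def2-SVP, 5.3 eV.

Now I need energies. Energies are given in free energy (low modes after Grimme, 1 atm) at ωB97M-V/def2-TZVP//B3LYP-D3(BJ)/def2-SVP in the gas phase, unless something else is named, and a barrier is counted from the complex of the two partners. What does it cost to bend each partner into shape? The electronic distortion energy of partner A at B3LYP-D3(BJ)/def2-SVP in the gas phase, 12.7 kcal/mol, and that of partner B, 11.8 kcal/mol, are about the same. Next comes an electronic interaction energy of -20.6 kcal/mol between the two distorted partners at the transition state at B3LYP-D3(BJ)/def2-SVP in the gas phase.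

How high is the climb? The calculation arrives at a 16.4 kcal/mol barrier in free energy (low modes after Grimme, 1 atm) above the complex of the two partners at ωB97M-V/def2-TZVP//B3LYP-D3(BJ)/def2-SVP in the gas phase. The blind forecast of 19.0 kcal/mol for the barrier in free energy (low modes after Grimme, 1 atm) above the complex of the two partners at ωB97M-V/def2-TZVP//B3LYP-D3(BJ)/def2-SVP in the gas phase lies 2.6 kcal/mol over the calculated value.

Where does the step end? The path closes with a reaction energy in free energy (low modes after Grimme, 1 atm) between the minima at the two ends of the path at ωB97M-V/def2-TZVP//B3LYP-D3(BJ)/def2-SVP in the gas phase that comes to -71.0 kcal/mol.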